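What happens to this reaction when one methyl group on the alkene is exchanged for an acetamido group?

Let us start with what the drawings show. The acetamido member is `C[c:4]1[n:10][cH:3][cH:9][n:8][n:5]1.CC(=O)N[C:6](C)=[CH2:1]>>CC(=O)N[C@@:6]1(C)[C@@H:9]2[CH:3]=[N:10][C@@:4](C)([N:5]=[N:8]2)[CH2:1]1`, and the methyl member is `C[c:4]1[n:10][cH:3][cH:9][n:8][n:5]1.C[C:6](C)=[CH2:1]>>C[C@:4]12[N:10]=[CH:3][C@H:9]([N:8]=[N:5]1)[C:6](C)(C)[CH2:1]2`. Both use the same ring, `C[c:4]1[n:10][cH:3][cH:9][n:8][n:5]1`, a six-membered ring with three nitrogens. Its methyl group sits on C4, between N5 and N10, and C9 carries a hydrogen and stands next to N8. On the alkene, C1 is a plain methylene end in both members. C6 is the other alkene carbon, and it carries one methyl group in both. Its second group is the one we vary: a methyl group in `[CH2:1]=[C:6](C)C`, an acetamido group attached through its nitrogen in `[CH2:1]=[C:6](C)NC(C)=O`. Two bonds form, C4-C1 and C9-C6, so the alkene carbons bridge the ring across C4 and C9. In the same step C1-C6 drops to a single bond, N5-N8 rises to a double bond, and N10-C3 rises to a double bond. So the varied group stands on an atom that gains a bond.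

The forecaster reasoned that the barrier would depend on how well the alkene could push electron density into the ring. The forecaster thought that a methyl on C6 would be a weak donor. The nitrogen lone pair of the acetamido group should be conjugated with the double bond, and that should place far more density on C1. The forecaster argued that the carbonyl would pull part of that lone pair toward itself. The remaining donation was expected to outstrip a methyl. The forecaster concluded that the acetamido member would have the lower barrier, and it expected a gap tempered by the carbonyl.

What follows is electronic energy at ωB97M-V/def2-TZVP on geometries from B3LYP-D3(BJ)/def2-SVP in the gas phase wherever nothing else is named, with each barrier counted from the separated molecules. On the order of the two barriers, the blind forecast that the acetamido member would have the lower barrier holds: the barrier in electronic energy above the separated molecules at ωB97M-V/def2-TZVP//B3LYP-D3(BJ)/def2-SVP in the gas phase for the methyl member, 20.9 kcal/mol, is higher than that for the acetamido member, 18.8 kcal/mol. The blind forecast of 6.0 kcal/mol for the gap by which the acetamido member would lie below the other, both barriers taken in electronic energy above the separated molecules at ωB97M-V/def2-TZVP//B3LYP-D3(BJ)/def2-SVP in the gas phase, came out 3.9 kcal/mol too large. In the calculation, the barrier in electronic energy above the separated molecules at ωB97M-V/def2-TZVP//B3LYP-D3(BJ)/def2-SVP in the gas phase of the acetamido member lies 2.1 kcal/mol below that of the methyl member.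

Now to the transition states, one atom at a time. Bond orders are Wiberg bond orders in the IAO basis and charges are IAO charges, at B3LYP-D3(BJ)/def2-SVP. We begin at the atom that carries the varied group, where the charge on C6 at the transition state of the methyl member, 0.07 e, is more negative than that at the transition state of the acetamido member, 0.16 e. Across C9-C6, on the ring side, the charge on C9 at the transition state of the acetamido member, -0.12 e, is more negative than that at the transition state of the methyl member, -0.09 e. The other new bond is C4-C1. At its alkene end stands C1 with a charge of -0.30 e at the transition state of the acetamido member, beside C1 with a charge of -0.28 e at the transition state of the methyl member.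

How far has each bond come? Looking at the two forming bonds, C4-C1 is further along than C9-C6 at the transition state of the acetamido member. And how evenly do they move? The synchronicity at the transition state of the acetamido member, 0.71, is smaller than that at the transition state of the methyl member, 0.91. The two members are about the same in the mean share of their change in bond order that the two forming bonds have made and the charge on C4, all at the transition state. On the position along the path, the transition state is central in both members.

For the products, the reaction energy in electronic energy between the separate, relaxed molecules of the two sides at ωB97M-V/def2-TZVP//B3LYP-D3(BJ)/def2-SVP in the gas phase for the methyl member, -17.1 kcal/mol, and that for the acetamido member, -16.7 kcal/mol, are about the same. Finally, the barrier in electronic energy above the separated molecules at B3LYP-D3(BJ)/def2-SVP in the gas phase for the methyl member, 17.6 kcal/mol, is higher than that for the acetamido member, 15.3 kcal/mol.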